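Student: Which of the two new bonds is shorter at the transition state of this step, and how large is the barrier?

Tutor: Let us begin with the drawn structures: `c1ccc([C@@H]2C(C(OCC3CCCCC3)=O)=C([C:7]#[CH:8])NC(N2)=O)cc1O.O(C)c1ccc(cc1)[N:2]=[N+:3]=[N-:5]>>c1c(O)cccc1[C@H]1NC(=O)NC([c:7]2[cH:8][n:5][n:3][n:2]2-c2ccc(cc2)OC)=C1C(OCC1CCCCC1)=O`

The drawing shows a cycloaddition of an azide to a terminal alkyne that gives the 1,5-triazole.

Look at the substrate. It holds a six-membered ring with two nitrogens. C7 and C8 are the two alkyne carbons. C8 is the terminal one and carries the hydrogen. C7 is bonded to a carbon of that ring, and the neighbouring ring carbon carries the ester group. Now the anisyl azide: N2 carries the benzene ring with its methoxy group, N3 is the middle nitrogen, and N5 is the terminal one.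

Two bonds form: C8-N5 and C7-N2. The product holds a new five-membered ring, the triazole. In that ring, C7 carries the six-membered ring and N2 carries the benzene ring, on neighbouring ring atoms. The neural network potential OrbMol v2 gave the structures and energies. The potential was fitted to ωB97M-V/def2-TZVPD. Geometries and energies both carry a correction from a small network trained on related steps at the potential's target DFT level.

So, how do the two new bonds compare at the transition state? C8-N5 at the transition state, 2.10 Å, is shorter than C7-N2, 2.16 Å. For comparison, the product has a C8-N5 distance of 1.36 Å at the end of the path and a C7-N2 distance of 1.35 Å in the path's last minimum.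

How far have the bonds changed at the saddle point? GFN2-xTB provided both the charges and the Wiberg bond orders. The two new bonds show a bond order of 0.29 for C8-N5 in the transition state and a bond order of 0.20 for C7-N2. The alkyne carbons keep a bond order of 2.53 for C8-C7. Within the azide, the calculation yields a bond order of 1.47 for N2-N3 and a bond order of 2.05 for N3-N5.

That leaves the energies. Please the setting: gas-phase electronic energy, with barriers measured from the partners' complex. How high is the climb to this transition state? The computation returns a barrier of 21.6 kcal/mol. And where does the whole step finish? The computed answer is a reaction energy that comes to -68.6 kcal/mol, between the path's two minima. Only one starting conformer and arrangement of the partners was followed. Not drawn is a hydrogen bond at all three points, from a hydroxyl hydrogen to a bridging oxygen.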